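What can be read off the drawing before any number is asked for? The reactant `COC(OC)[C:7]1=[CH:3][CH:5]=[CH:1]C[CH2:4]1` is a six-membered carbon ring. C7 carries a carbon that bears two methoxy groups. On one side of C7 stands C4, a saturated ring carbon that holds H4. On the other side stands C3, drawn with a double bond to C7. C3 is joined to C5, and C5 is drawn with a double bond to C1. One further saturated ring carbon links C1 back to C4.

The product is `COC(OC)[C:7]1=[CH:4]C[CH2:1][CH:5]=[CH:3]1`. Which bonds have to change to get there? H4-C4 breaks and H4-C1 forms. C7-C3 drops to a single bond, and C5-C1 drops to a single bond. C4-C7 rises to a double bond, and C3-C5 rises to a double bond. The group with the two methoxy groups stays on C7 throughout.

What would one expect from these structures alone? The forecaster pictured the hydrogen as shared between its old and its new carbon in a single transition state, so the path should run in one stage. The forecaster reasoned that the saturated substituent on C7 would perturb the diene only slightly and should favour neither end of the reaction. It reasoned that the step should therefore be close to thermoneutral, so the transition state would be central. The forecaster expected the two bonds to hydrogen to change together. The forecaster thought that the ring would bring C4 and C1 close but not ideally so, and it expected this to add to the barrier.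

Two conventions have to be known before the path can be followed. On the energies, barriers are counted from the minimum at the reactant end of the path; unless something else is named they are given in electronic energy, in the gas phase, at B3LYP-D3(BJ)/def2-SVP. On the bonds, by bond order is meant the Wiberg bond order in the IAO basis.

Where does H4 stand near the reactant end, and what has been paid in energy there? In the calculation, at 8% of the stretch of the path in which the bonds change the electronic energy at B3LYP-D3(BJ)/def2-SVP in the gas phase is 20.7 kcal/mol above the minimum at the reactant end of the path, with H4-C1 at 2.01 Å (bond order 0.05), H4-C4 at 1.14 Å (0.85).

The next thing to know is the top of the path. The climb comes out as a barrier of 42.6 kcal/mol in electronic energy above the minimum at the reactant end of the path at B3LYP-D3(BJ)/def2-SVP in the gas phase. A second functional on the same geometry yields a barrier of 43.8 kcal/mol in electronic energy above the minimum at the reactant end of the path at ωB97M-V/def2-TZVP//B3LYP-D3(BJ)/def2-SVP in the gas phase. Set against the height, the blind forecast of 37.0 kcal/mol for the barrier in electronic energy above the minimum at the reactant end of the path at B3LYP-D3(BJ)/def2-SVP in the gas phase lies 5.6 kcal/mol under the calculated value.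

Where on the path does this top lie? The transition state comes at 50% of the stretch of the path in which the bonds change. The blind forecast that the transition state would be central holds: judged by how far the bond changes have come, the transition state is central.

Does the hydrogen travel in one go, or does it pause on the way? The forecast that the path would run in one stage holds: along the path the bonds change in one stage.

Now the sequence of the two bonds to H4. For the one, H4-C4 is half changed at 49% of the stretch of the path in which the bonds change; for the other, H4-C1 is half changed at 53% of that stretch. The blind forecast that the two bonds would change together along the path is left without a verdict here.

What remains to be looked at is the product end, with the same two distances from H4 to its two carbons. There at 93% of the stretch of the path in which the bonds change the electronic energy at B3LYP-D3(BJ)/def2-SVP in the gas phase is 19.8 kcal/mol above the minimum at the reactant end of the path, with H4-C1 at 1.14 Å (bond order 0.86), H4-C4 at 1.99 Å (0.05).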